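In `C/[N:9]=[CH:5]/[CH:4]=[C:2](/c1cc(F)cc(F)c1)[O:3][C:1](C)=O>>C[N:9](/[CH:5]=[CH:4]\[C:2](c1cc(F)cc(F)c1)=[O:3])[C:1](C)=O`, the bond to be made is N9-C1 and the bond to be broken is O3-C1. The step drawn here, read from left to right, is a 1,5-shift of an acyl group from oxygen to nitrogen. The reactant is an open-chain enol acetate. O3 carries the acetyl group through C1, and C1 also bears a methyl group and a doubly bonded oxygen. O3 stands on C2, which also bears the difluorophenyl group, with a fluorine at each of the two ring positions meta to C2. A double bond joins C2 to C4, and a single bond joins C4 to C5. C4 and C5 each carry one hydrogen. C5 is doubly bonded to N9, an imine nitrogen whose other substituent is a methyl group. The drawing places O3 and C5 on the same side of the C4-C2 double bond. The product, also an open chain, is both an amide and an aryl ketone. C1 passes from O3 to N9, and N9 then carries three carbon substituents: its methyl group, C5 and the acetyl carbon C1. O3 is now the ketone oxygen on C2, as C2-O3 rises to a double bond. C4-C2 drops to a single bond, C5-C4 rises to a double bond, and N9-C5 drops to a single bond. In the product, the drawing places N9 and C2 on the same side of the C5-C4 double bond. Only the level of the energy changes: the geometries are those of B3LYP-D3(BJ)/def2-SVP; the comparison is of electronic energies in the gas phase; each reaction energy is taken between the reactant and the product, each at its lowest located minimum. For this step the calculation gives a reaction energy of -11.1 kcal/mol at B3LYP/def2-SVP and of -12.4 kcal/mol at B3LYP-D3(BJ)/def2-SVP, a shift of -1.3 kcal/mol. Over 156 counted steps of this class, the shift has its median at -2.9 kcal/mol; -5.6 kcal/mol to -1.0 kcal/mol holds eight of ten; this step, one of those counted, lies inside that span. As to a further step of the class, the reaction energy at B3LYP-D3(BJ)/def2-SVP is estimated as the one at B3LYP/def2-SVP less 2.9 kcal/mol, with a margin of 2.7 kcal/mol, that span's farthest reach from its median; it is the shift's spread that the margin measures: how near either level comes to the true value is another matter. Worked on this step, -11.1 kcal/mol less 2.9 kcal/mol makes -14.0 kcal/mol, against -12.4 kcal/mol at B3LYP-D3(BJ)/def2-SVP, a gap of 1.6 kcal/mol, inside the margin.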